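The forecaster's first thought, on seeing the two molecules side by side, was that the hydroxyl group of one would add across the nitrogen-oxygen double bond of the other in a single cyclic event. Let us put that on the board before we go on. We have `OC[OH:6]` and `N[N:3]=[O:7]`, and they end as `N[N:3]([OH:7])[O:6]CO`. Reading the drawings, N3-O6 forms, O7-H6 forms, and O6-H6 breaks. The four reacting atoms N3, O6, H6 and O7 make a ring of four atoms at the transition state. For names, partner A is `N[N:3]=[O:7]`, which bears N3 and O7, and partner B is `OC[OH:6]`, which bears H6 and O6.

Now the reasoning toward the barrier. The forecaster reasoned that the amino group next to the nitroso nitrogen pushes lone-pair density into the double bond, and that this should make that nitrogen a poorer place for the incoming oxygen to land. It expected the barrier to go up on that account. The forecaster judged that the second oxygen of the diol would weaken the attacking oxygen as a nucleophile and would help it as a proton donor, and that the two effects should cancel. The forecaster argued that a proton crossing so small a ring would have to travel through a badly bent arrangement, so that an uncatalysed addition of this kind should be costly.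

Then the look of the saddle point. The forecaster thought that the product gives up the double bond and its conjugation with the amino lone pair, so that the step should run somewhat against the energy and the saddle point should shift toward the product side. From this it expected the new nitrogen-oxygen bond to be well along toward its final length. It expected the old oxygen-hydrogen bond to be stretched only partway, with the proton roughly midway between its two oxygens. Weighing these, the forecaster concluded that the transition state would be central.

We turn to the calculation, and we begin with geometry. The optimised saddle point has a single imaginary frequency of 816i cm-1, and the path has a single stage. We look at the heavy-atom contact of the ring, where the optimised structure has N3-O6 at 2.11 Å at the transition state, against N3-O6 at 1.48 Å at the product end of the path. On this distance, the blind forecast of 1.78 Å for N3-O6 at the transition state is 0.33 Å shorter than the calculated value.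

Next the proton. It starts with O6-H6 at 0.98 Å at the reactant end of the path, and the saddle point shows O6-H6 at 1.47 Å at the transition state. The forecast of 1.22 Å for O6-H6 is 0.25 Å shorter than the calculated value. Seen from both oxygens, O7-H6 at the transition state, 1.07 Å, is shorter than O6-H6, 1.47 Å. The motion along the imaginary mode belongs to the same atom: O6-H6 makes up 78% of the stretching of the three forming and breaking bonds in the imaginary mode, while N3-O6 makes up 1% of the stretching of the three forming and breaking bonds in the imaginary mode.

How far has each bond come? A word on definitions here: the charges are IAO charges and the bond orders are of Wiberg's kind, in the IAO basis, at B3LYP-D3(BJ)/def2-SVP. For the two bonds to the proton we find that O6-H6 has covered 68% of the way to its product bond order at the transition state and that O7-H6 has covered 66% of the way to its product bond order. For the third bond, N3-O6 has covered 38% of the way to its product bond order. Over the set, on average the three forming and breaking bonds stand at 57% of their change in bond order. As to where that places the saddle point on the path, the blind forecast that the transition state would be central holds: the transition state is central.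

What does it cost to get there? Our convention: energies are given in electronic energy at ωB97M-V/def2-TZVP//B3LYP-D3(BJ)/def2-SVP in the gas phase, unless something else is named, and a barrier is counted from the separated molecules. We split the climb into what each molecule pays to reach its shape in the ring. In that split, the electronic distortion energy of partner B at B3LYP-D3(BJ)/def2-SVP in the gas phase, 62.8 kcal/mol, is larger than that of partner A, 11.5 kcal/mol. Set against these costs is an electronic interaction energy of -35.0 kcal/mol between the two distorted partners at the transition state at B3LYP-D3(BJ)/def2-SVP in the gas phase.

That leaves the height itself, and we ask it of all three functionals on the board. We see that on the geometries optimised at B3LYP-D3(BJ)/def2-SVP, the saddle point's and those of the minima on both sides, the barrier in electronic energy above the separated molecules in the gas phase comes to 39.4 kcal/mol at B3LYP-D3(BJ)/def2-SVP, 48.1 kcal/mol at M06-2X/def2-TZVP and 47.2 kcal/mol at ωB97M-V/def2-TZVP. The blind forecast of 37.0 kcal/mol for the barrier in electronic energy above the separated molecules at ωB97M-V/def2-TZVP//B3LYP-D3(BJ)/def2-SVP in the gas phase lies 10.2 kcal/mol under the calculated value.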